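Notes to self on a ring closure between a three-atom ylide fragment and a bromoalkyne, forecast first and calculation second.

The forecaster thought at once of a cycloaddition in which both new bonds would be made in a single transition state. What anyone can read off the drawings comes next, to keep the labels straight. Partner A is `[CH2-:7]/[N+:1](C)=[CH:3]/C`, which bears N1, C3 and C7, and partner B is `C[C:8]#[C:4]Br`, which bears C4 and C8. In partner A the positively charged N1 sits between two carbon ends, namely C7, which carries only hydrogens and the formal negative charge, and C3, which carries a methyl group. In partner B the triple bond joins C4, which bears the bromine, and C8, which bears a methyl group. C3-C4 forms and C7-C8 forms, so the product is a five-membered ring holding one nitrogen and one double bond. The whole thing is `C/[N+:1]([CH2-:7])=[CH:3]\C.C[C:8]#[C:4]Br>>C[N:1]1[CH2:7][C:8](C)=[C:4](Br)[C@@H:3]1C`.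

Now the reasoning behind the guesses. The forecaster reasoned that the ylide would be a very reactive, electron-rich component. It thought the alkyne should be only a weak acceptor, since the bromine was thought to pull electrons while the methyl group was thought to push them back. The forecaster concluded that the barrier should be of a middling kind. The forecaster argued that counting from the complex of the two molecules would leave the entropic price already paid.

On the two forming bonds, the forecaster judged that the unsubstituted end C7 should be the better nucleophile and should attack C8. The forecaster reasoned that bromine could steady negative character growing on C4. It thought that C7-C8 should therefore be the tighter contact at the saddle point, and that C3-C4 should be the more stretched one. As to where the saddle point lies along the path, the forecaster expected a central transition state.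

On to the calculation, geometry before energy. The reacting atoms form a ring of five atoms at the saddle point, which has a single imaginary frequency of 164i cm-1. The optimised structure shows a C3-C4 distance of 2.72 Å at the transition state. The forecast of 2.45 Å for C3-C4 is 0.27 Å shorter than the calculated value. On the other side of the ring I find a C7-C8 distance of 2.74 Å. For that contact, the forecast of 2.20 Å for C7-C8 is 0.54 Å shorter than the calculated value. Setting the two side by side, C3-C4 at the transition state, 2.72 Å, and C7-C8, 2.74 Å, are about the same. For reference, the ring when closed has a C3-C4 distance of 1.53 Å at the product end of the path and a C7-C8 distance of 1.52 Å.

How far have the bonds come in electronic terms? A word on definitions: the bond orders are of Wiberg's kind, in the IAO basis and the charges are IAO charges, at B3LYP-D3(BJ)/def2-SVP. With that fixed, the bond order of C3-C4 at the transition state, 0.11, and that of C7-C8, 0.11, are about the same. The alkyne bond appears as C4-C8 with a bond order of 2.65 at the transition state, and the ylide keeps C3-N1 with a bond order of 1.38 and C7-N1 with a bond order of 1.34. On average the two forming bonds stand at 11% of their change in bond order. The same analysis returns a synchronicity of 0.98 at the transition state, and along the path the bonds change in one stage. About the place of the saddle point, the blind forecast that the transition state would be central does not hold: the saddle point is early.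

Electron flow is worth a line for later. The gap from the HOMO of partner A to the LUMO of partner B at B3LYP-D3(BJ)/def2-SVP, 4.2 eV, is smaller than the gap from the HOMO of partner B to the LUMO of partner A at B3LYP-D3(BJ)/def2-SVP, 7.1 eV. In the charges, partner A has given up 0.12 e of charge at the transition state.

Last, the energies. The convention for these notes: energies are given in free energy (low modes after Grimme, 1 atm) at ωB97M-V/def2-TZVP//B3LYP-D3(BJ)/def2-SVP in the gas phase, unless something else is named, and a barrier is counted from the complex of the two partners. Splitting the saddle point into its two fragments, the 1.5 kcal/mol of electronic energy to distort partner A, the 5.3 kcal/mol of electronic energy to distort partner B and the electronic interaction energy of -10.5 kcal/mol between them add up to the barrier of -3.7 kcal/mol in electronic energy above the separated molecules at B3LYP-D3(BJ)/def2-SVP in the gas phase. The ring closure itself comes with a reaction energy in free energy (low modes after Grimme, 1 atm) between the minima at the two ends of the path at ωB97M-V/def2-TZVP//B3LYP-D3(BJ)/def2-SVP in the gas phase that comes to -82.0 kcal/mol. The quantity I care about for calibration is a barrier in free energy (low modes after Grimme, 1 atm) above the complex of the two partners at ωB97M-V/def2-TZVP//B3LYP-D3(BJ)/def2-SVP in the gas phase that comes to 5.3 kcal/mol. The blind forecast of 17.0 kcal/mol for the barrier in free energy (low modes after Grimme, 1 atm) above the complex of the two partners at ωB97M-V/def2-TZVP//B3LYP-D3(BJ)/def2-SVP in the gas phase lies 11.7 kcal/mol over the calculated value.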